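I begin with what the forecaster could see. It had the two reactants, `C[C:3](=O)[OH:2]` and `CN(O)[CH2:4]C`, and the two products, `CN(O)[CH:4](C)[C:3](C)=O` and `[OH2:2]`. It had the four bonds that change. It had no geometry of the saddle point and no energy. I keep that in mind.

I read the drawing myself. C3 is the carbonyl carbon of the acid and carries the hydroxyl oxygen O2. C4 sits next to the nitrogen and carries H4 and a methyl group. C4-C3 forms. H4-O2 forms. C4-H4 breaks. C3-O2 breaks. The reacting atoms C3, O2, H4 and C4 make a ring of four atoms at the transition state. The oxygen that leaves C3 is the oxygen that takes H4, so the second product is water.

Now the forecaster's reasoning. The forecaster reasoned that a four-centre ring would leave little room for good overlap in every changing bond at once. It reasoned that nothing on C4 would acidify H4, so the hydrogen should not be loosened much in the reactant. The forecaster argued that the hydroxyl oxygen would be a poor leaving group until it had received the hydrogen. It thought that no catalyst and no second acid molecule would be there to relay the proton. The forecaster concluded that the barrier should be very high. For the hydrogen it expected a transfer far along at the transition state. The bond from C4 to H4 should then be stretched well beyond its normal length, and the new bond from H4 to O2 should be fairly short. The forecaster expected a late transition state, both in the hydrogen motion and in the geometry as a whole.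

I turn to the calculation.

Bond orders (Wiberg, IAO basis) and IAO charges are ours, at B3LYP-D3(BJ)/def2-SVP on the geometries of the RGD1 data set. The saddle point and the energies are that set's own: electronic energies at B3LYP-D3/TZVP in the gas phase, each side as the set optimised it, each molecule on its own. The set assigned the saddle point to this reaction with a trained classifier, and it reports no path followed from it at a DFT level.

I take the hydrogen before anything else. The optimised saddle point has C4-H4 measuring 1.41 Å at the transition state. On that stretch, the forecast of 1.45 Å for C4-H4 came out 0.04 Å too long, which counts as a hit. The other side of the hydrogen comes next. I find H4-O2 measuring 1.30 Å. The forecast of 1.15 Å for H4-O2 came out 0.15 Å too short, which counts as a hit.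

Then the two heavy-atom bonds of the ring. The geometry shows C4-C3 measuring 2.09 Å and C3-O2 measuring 1.87 Å.

Lengths are one view. Bond orders are the other. For the two breaking bonds: C4-H4 stands at 65% of its change in bond order, and C3-O2 stands at 61% of its change in bond order. For the two forming bonds: C4-C3 stands at 36% of its change in bond order, and H4-O2 stands at 37% of its change in bond order. I set the hydrogen's two bonds side by side: C4-H4 is further along than H4-O2 at the transition state. I do the same at the carbonyl carbon: C3-O2 is further along than C4-C3 at the transition state. One figure for the whole ring: on average the four forming and breaking bonds stand at 50% of their change in bond order at the transition state. The spread among the four bonds is expressed by a synchronicity of 0.82 at the transition state. Where does that place the saddle point? The blind forecast that the transition state would be late does not hold: this is a central transition state.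

The energies remain. The balance of the two sides is a 7.8 kcal/mol reaction energy. For the way back I note a reverse barrier of 64.4 kcal/mol above the separate products. The forward climb is a barrier above the separate reactants that comes to 72.2 kcal/mol. Against that number, the blind forecast of 72.0 kcal/mol for the barrier came out 0.2 kcal/mol too low, which counts as a hit.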